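`CC(C)(C)O[C@:8]1(C)[CH:9]=[CH:2][CH2:6]1>>CC(C)(C)O/[C:8](C)=[CH:9]/[CH:2]=[CH2:6]`

`C[C@:8]1(OC(F)(F)F)[CH:9]=[CH:2][CH2:6]1>>C/[C:8](OC(F)(F)F)=[CH:9]\[CH:2]=[CH2:6]`

The two reactions drawn here belong to one class: read from left to right, each is an electrocyclic ring opening of a cyclobutene.

Same in the tert-butoxy member and the trifluoromethoxy member: the reactant is a four-membered carbon ring with one double bond. Going round the ring, the atoms are C8, C9, C2 and C6. C9 and C2 share the double bond, C6 is a ring methylene, and C8 has no hydrogen: it carries a methyl group and an oxygen-linked group. One bond breaks, C8-C6, and that opens the ring. No bond forms between atoms that were apart. C9-C2 drops to a single bond. C8-C9 rises to a double bond. C2-C6 rises to a double bond. The one change between the two reactions is the oxygen-linked group on C8: tert-butoxy in the tert-butoxy member, trifluoromethoxy in the trifluoromethoxy member. Its oxygen is bonded directly to C8, so the group sits on a reacting atom, at one end of the breaking bond. Each product is an open-chain conjugated diene, the carbon chain running C8, C9, C2, C6. C6 is now a methylene end, and C8 at the other end keeps its methyl group and its oxygen-linked group.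

All barriers here are electronic energies in the gas phase; for either member a barrier is the height above the reactant at its lowest located minimum; both levels are asked on one set of geometries, optimised at B3LYP-D3(BJ)/def2-SVP; two barriers that lie 1.0 kcal/mol or less apart count as too close to call.

At B3LYP-D3(BJ)/def2-SVP the calculation gives 24.6 kcal/mol for the tert-butoxy member and 30.9 kcal/mol for the trifluoromethoxy member; between the two lies a gap of 6.3 kcal/mol, the tert-butoxy member being the lower.

At B3LYP-D3(BJ)/def2-TZVP one finds a barrier of 23.1 kcal/mol for the tert-butoxy member and of 29.5 kcal/mol for the trifluoromethoxy member; the tert-butoxy member's is the lower by 6.4 kcal/mol.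

The change from B3LYP-D3(BJ)/def2-SVP to B3LYP-D3(BJ)/def2-TZVP moves the tert-butoxy member's barrier by -1.5 kcal/mol and the trifluoromethoxy member's by -1.4 kcal/mol; the gap between the two, counted as the trifluoromethoxy member's barrier less the tert-butoxy member's, changes from +6.3 kcal/mol to +6.4 kcal/mol, by 0.1 kcal/mol.

Among 177 counted pairs that 120 reactions of the class form, a barrier's move has a median size of 2.2 kcal/mol, a gap's move one of 0.1 kcal/mol, and eight of ten gaps move by no more than 0.4 kcal/mol; counted over the 110 pairs whose gap is called at B3LYP-D3(BJ)/def2-SVP: the same order at B3LYP-D3(BJ)/def2-TZVP in 98, the other order in none, too close to call in 12; the count holds this pair too.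

Should a further pair of this class come up, the estimate of the gap at B3LYP-D3(BJ)/def2-TZVP is the gap at B3LYP-D3(BJ)/def2-SVP, to within 0.4 kcal/mol in eight cases of ten; the barriers themselves move at least twice as far: 2.2 kcal/mol in the median against 0.1 kcal/mol; these numbers leave aside how near either level comes to the truth.

This pair's own move of the gap, 0.1 kcal/mol, lies within the 0.4 kcal/mol of eight in ten; the pair's order holds: the tert-butoxy member has the lower barrier at B3LYP-D3(BJ)/def2-SVP and at B3LYP-D3(BJ)/def2-TZVP.

How often such an estimate holds was counted on some computed cases of the class; for further cases it may hold less often.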